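I start where the forecaster started. The forecaster thought of a hydrogen hopping between two neighbouring ring carbons. I check that against the drawing myself. The reactant is `O[c:9]1[cH:5]cc[nH:8]1`, a five-membered ring with a hydroxyl group on C9 and a ring nitrogen, N8, beside it. C5 is the ring carbon on the other side of C9, and it carries H5. In the product `O[C@@H:9]1[C-:5]=C[CH+][NH:8]1` that hydrogen sits on C9. So C5-H5 breaks. C9-H5 forms. The three atoms C5, H5 and C9 make a ring of three at the saddle point. I commit to that and move on.

Now the forecaster's argument. The forecaster reasoned that the product would lie far above the reactant, because the ring's cyclic conjugation should be lost once C9 becomes saturated. It reasoned that the product would carry separated formal charges with no surroundings to soften them. The forecaster held that such a shift between two carbons should also carry a large cost of its own. From this it expected a barrier somewhat above the reaction energy. The forecaster argued that so costly a step should have a transition state looking like the product. It expected H5 to stand closer to C9 than to C5, and it pictured C9-H5 as a slightly stretched normal bond. It expected C5-H5 to be considerably elongated.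

Next, what the calculation gives. I take geometry before energy. The saddle point shows C9-H5 at 1.22 Å and C5-H5 at 1.51 Å at the transition state. For reference, the calculation puts C5-H5 at 1.09 Å at the reactant end of the path, and it puts C9-H5 at 1.11 Å at the product end of the path. The motion across the top belongs to a single imaginary frequency of 792i cm-1.

How far have the bonds changed? A convention is needed here: charges are IAO charges and bond orders are Wiberg bond orders in the IAO basis, at B3LYP-D3(BJ)/def2-SVP. The calculation gives a C9-H5 bond order of 0.60 at the transition state and a C5-H5 bond order of 0.28. On progress, on average the two forming and breaking bonds stand at 70% of their change in bond order. As for the pair, C5-H5 and C9-H5 are about equally far along at the transition state. As for the course of it, the path runs in one stage.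

Now the energy. A second convention: what follows is electronic energy at ωB97M-V/def2-TZVP on geometries from B3LYP-D3(BJ)/def2-SVP in the gas phase wherever nothing else is named, with each barrier counted from the minimum at the reactant end of the path. The calculation gives a reaction energy of 64.3 kcal/mol in electronic energy between the minima at the two ends of the path at ωB97M-V/def2-TZVP//B3LYP-D3(BJ)/def2-SVP in the gas phase. For the climb it gives a barrier of 71.2 kcal/mol in electronic energy above the minimum at the reactant end of the path at ωB97M-V/def2-TZVP//B3LYP-D3(BJ)/def2-SVP in the gas phase.

I go through the guesses one at a time. On the height: the blind forecast of 82.0 kcal/mol for the barrier in electronic energy above the minimum at the reactant end of the path at ωB97M-V/def2-TZVP//B3LYP-D3(BJ)/def2-SVP in the gas phase came out 10.8 kcal/mol too high. On the place of the saddle point: the blind forecast that the transition state would be late holds: the saddle point is late. On the bond that forms: the blind forecast of 1.22 Å for C9-H5 at the transition state came out exactly right, which counts as a hit. On the bond that breaks: the forecast of 1.45 Å for C5-H5 came out 0.06 Å too short, which counts as a hit.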